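Look at `C/N=[CH:1]\[C:2](=[O:4])[NH:9]O` with me and read off what sits where. C1 is the imine carbon: it carries one hydrogen, a double bond to the nitrogen that bears the methyl group, and a single bond to C2. C2 is the carbonyl carbon, double-bonded to O4 and single-bonded to N9. N9 carries a hydrogen and a hydroxyl group. The products are `[O+:4]#[C-:2]` and `C/N=[CH:1]\[NH:9]O`. What has to happen? C2 and O4 leave as one small molecule, and the two neighbours of C2 are joined directly. In bonds: C2-C1 breaks, N9-C2 breaks, and N9-C1 forms. C1, C2 and N9 make up a three-membered ring at the transition state, and O4 hangs on C2 outside that ring.

What would you guess from the drawing alone? A forecaster who saw only the structures did just that. The forecaster reasoned that two strong bonds to C2 must be weakened while a single new sigma bond is built. It reasoned that the departing fragment would recover its full bond strength only once C2 has separated, and that no electron-deficient atom is at hand to pull C1 across, so it expected a costly climb. On the sequence, the forecaster pictured C2-C1 stretching first, with C1 sliding toward N9 and N9-C1 closing as it swings over. The forecaster thought the transition state should be late, since the product fragments would have to be largely made before their stabilisation is felt. It also expected a bridged region beyond the top, so that the path would run in two stages.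

Now walk along the path. Two conventions before any number. For energies, unless something else is named, an energy here is an electronic energy at B3LYP-D3(BJ)/def2-SVP in the gas phase, and a barrier is counted from the minimum at the reactant end of the path. For bonding, the bond orders are of Wiberg's kind, in the IAO basis.

Where do the three ring atoms stand on the way up the reactant side? Keep your eye on the distance from N9 to C1 and on the two bonds at C2: at 25% of the stretch of the path in which the bonds change the electronic energy at B3LYP-D3(BJ)/def2-SVP in the gas phase is 30.5 kcal/mol above the minimum at the reactant end of the path, with N9-C1 at 2.22 Å (bond order 0.04), C2-C1 at 1.53 Å (0.92), N9-C2 at 1.37 Å (1.15).

Next, go on to the top of the profile and look at the same three contacts in the triangle: at 59% of that stretch the energy is 74.4 kcal/mol, with N9-C1 at 1.78 Å (bond order 0.52), C2-C1 at 1.90 Å (0.44), N9-C2 at 1.54 Å (0.86).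

How high is that top? The path's own level yields a barrier of 74.4 kcal/mol in electronic energy above the minimum at the reactant end of the path at B3LYP-D3(BJ)/def2-SVP in the gas phase. A single-point energy on the same geometry yields a barrier of 75.1 kcal/mol in electronic energy above the minimum at the reactant end of the path at ωB97M-V/def2-TZVP//B3LYP-D3(BJ)/def2-SVP in the gas phase. On the height, then: the blind forecast of 60.0 kcal/mol for the barrier in electronic energy above the minimum at the reactant end of the path at B3LYP-D3(BJ)/def2-SVP in the gas phase was 14.4 kcal/mol too low.

Where along the bond changes does the top lie? The blind forecast that the transition state would be late does not hold: judged by how far the bond changes have come, the transition state is central.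

Do C2-C1 and N9-C1 change one by one? The two midpoints are these: C2-C1 reaches half of its change at 57% of the stretch of the path in which the bonds change, and N9-C1 reaches half of its change at 61% of that stretch. As for the sequence, the blind forecast that C2-C1 would change before N9-C1 along the path stays open: the calculation does not settle it.

One question remains, the shape of the descent toward the products. The forecast that the path would run in two stages does not hold: the path has a single stage.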